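Which bonds have to be made and broken, atom label by atom label, in `Brc1ccc([C@@H:3]([CH3:1])[O:5][CH:2]=[O:7])cc1>>Brc1ccc([CH:3]=[CH2:1])cc1.[O:5]=[CH:2][OH:7]`? The step drawn here, read from left to right, is an ester pyrolysis (syn elimination of an acid from a carboxylic or carbonic ester). What do you have on the left? One molecule, a formate ester. C3 carries a hydrogen, the methyl carbon C1, the ester oxygen O5 and a benzene ring with bromine para to it, and as drawn it is a stereocentre. C2, the formyl carbon, carries a hydrogen, a single bond to O5 and a double bond to O7. And on the right? Two molecules: a styrene, whose vinyl group is made of C3 and C1 on the para-bromophenyl ring, and formic acid, made of C2, O5, O7 and H1. Now you can answer the opening question. One bond is new, H1-O7. Two are gone: H1-C1, one of the three bonds from C1 to hydrogen, and C3-O5, which joined the ester oxygen to the ring-bearing carbon. H1 passes from C1 to O7, the carbonyl oxygen. C1-C3 rises to a double bond, O5-C2 rises to a double bond, and C2-O7 drops to a single bond. Which atoms take part? H1, C1, C3, O5, C2 and O7, and at the transition state they form a ring of six atoms. The geometries come from B3LYP-D3(BJ)/def2-SVP and stay the same at both levels; the comparison is of electronic energies in the gas phase; by reaction energy is meant the difference between the separate, relaxed molecules of the two sides. From B3LYP-D3(BJ)/def2-SVP to ωB97M-V/def2-TZVP this step's reaction energy goes from 19.1 kcal/mol to 18.1 kcal/mol: a shift of -1.0 kcal/mol. Over 220 counted steps of this class, the median shift is -2.0 kcal/mol, with eight of ten between -3.3 kcal/mol and -0.9 kcal/mol; among those counted, this step lies inside that span. On a further step of the class, take 2.0 kcal/mol off the value at B3LYP-D3(BJ)/def2-SVP, and the result estimates its reaction energy at ωB97M-V/def2-TZVP, usually to within 1.3 kcal/mol, that span's farthest reach from its median; that margin is on the change of level alone. Worked on this step, 19.1 kcal/mol less 2.0 kcal/mol makes 17.1 kcal/mol; the value computed at ωB97M-V/def2-TZVP is 18.1 kcal/mol, 1.0 kcal/mol away, inside the margin.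

How often such an estimate holds was counted on some computed cases of the class; for further cases it may hold less often.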